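`CC[C@@H:7]1[CH:8]=[N:5][CH2:3]1`

A: An ethyl group sits on C7 in the reaction `CC[C@@H:7]1[CH:8]=[N:5][CH2:3]1>>CC/[CH:7]=[CH:8]/[N:5]=[CH2:3]`. C7 also carries one hydrogen, and its two ring neighbours are C8 and C3. C8 carries one hydrogen, C3 is a methylene carbon, and N5 bears no hydrogen.

B: What does the ring look like?

A: The ring of the reactant has four atoms and one double bond. That double bond joins C8 and N5.

B: And on the other side of the arrow?

A: An open chain. The ethyl group stays on C7, C7 is double-bonded to C8, C8 is single-bonded to N5, and N5 is double-bonded to the methylene end C3. Every hydrogen stays on the atom that carries it in the reactant.

B: Which bonds change, then?

A: C7-C3 breaks. C7-C8 rises to a double bond, N5-C3 rises to a double bond, and C8-N5 drops to a single bond. The bonds of the ethyl group stand outside this list.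

B: What class of step is this?

A: As drawn, from left to right, this step is a four-electron ring opening of a 1-azetine.

B: Then these questions are open. How high is the climb? Where on the path does the transition state lie? Where does C7-C3 stand midway through its change? In how many stages do the bonds change?

A: The answers need their conventions. Barriers are counted from the minimum at the reactant end of the path; unless something else is named they are given in electronic energy, in the gas phase, at B3LYP-D3(BJ)/def2-SVP. Bond orders are Wiberg bond orders in the IAO basis.

B: Start with the ring bond that breaks, C7-C3. What do the two carbons show on the way up?

A: In the calculation, at 23% of the stretch of the path in which the bonds change the electronic energy at B3LYP-D3(BJ)/def2-SVP in the gas phase is 27.1 kcal/mol above the minimum at the reactant end of the path, with C7-C3 at 1.94 Å (bond order 0.83).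

B: Now go to the top of the path. Where is the saddle point?

A: The transition state lies at 43% of the stretch of the path in which the bonds change.

B: How high does it stand?

A: The climb comes out as a barrier of 32.8 kcal/mol in electronic energy above the minimum at the reactant end of the path at B3LYP-D3(BJ)/def2-SVP in the gas phase. Right beside it stands a barrier of 35.6 kcal/mol in electronic energy above the minimum at the reactant end of the path at ωB97M-V/def2-TZVP//B3LYP-D3(BJ)/def2-SVP in the gas phase.

B: How does the transition state class by the bonds?

A: Judged by how far the bond changes have come, the transition state is central.

B: And the midpoint of the breaking bond?

A: C7-C3 reaches half of its change at 48% of the stretch of the path in which the bonds change.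

B: How many stages does the change run through?

A: Along the path the bonds change in one stage.

B: Then look at the two carbons of the breaking bond once more, at the close of the stretch in which the bonds change. What remains between them?

A: There, at 99% of the stretch of the path in which the bonds change the electronic energy at B3LYP-D3(BJ)/def2-SVP in the gas phase is 9.7 kcal/mol above the minimum at the reactant end of the path, with C7-C3 at 2.52 Å (bond order 0.12). At 99% of that stretch the path is not yet at its end: the energy there lies 16.9 kcal/mol above the minimum at the product end of the path. The calculation gives a reaction energy in electronic energy between the minima at the two ends of the path at B3LYP-D3(BJ)/def2-SVP in the gas phase that comes to -7.2 kcal/mol.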